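Which way round does the three-atom unit of `[CH:2]#[N+:5][O-:9]` sit when it adds across the ring double bond of `C[C:6]1=[CH:1]C1`?

Let us draw what we have. One partner is a chain of three heavy atoms: C2 carries a hydrogen, N5 carries the formal positive charge, O9 the formal negative charge. The other partner is a ring of three carbons with one double bond, between C6 and C1. C6 bears the methyl group, C1 bears a hydrogen, and the remaining ring atom is a methylene. The two ends of the double bond are unlike, and the two ends of the chain are unlike. We can therefore pair them in two ways.

In the pairing we call methyl-bearing carbon at oxygen, the new bonds are C2-C1 and O9-C6, and we arrive at `C[C@:6]12C[C@H:1]1[CH:2]=[N:5][O:9]2`. In the pairing we call methyl-bearing carbon at carbon, the new bonds are C2-C6 and O9-C1, and we arrive at `C[C@@:6]12C[C@@H:1]1[O:9][N:5]=[CH:2]2`. In either drawing the bond between C6 and C1 drops to a single bond, the bond between C2 and N5 drops to a double bond, and the small carbon ring stays intact, now fused to a new ring holding oxygen and nitrogen. In either case the reacting atoms form a ring of five atoms at the transition state.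

What is open, then? How long are the new bonds at each saddle point, and how far has each come? How high is each barrier from the common starting point? How much energy does each product side give back?

We begin with geometry, on the methyl-bearing carbon at oxygen path. The optimised saddle point shows C2-C1 at 2.27 Å and O9-C6 at 2.50 Å at the transition state of the methyl-bearing carbon at oxygen path. For the bookkeeping of bonding, bond orders are Wiberg bond orders in the IAO basis, at B3LYP-D3(BJ)/def2-SVP. By that count, C2-C1 has made 24% of its change in bond order at the transition state of the methyl-bearing carbon at oxygen path, and O9-C6 has made 16% of its change in bond order.

Now we turn the chain round, to the methyl-bearing carbon at carbon path. Here the saddle point has C2-C6 at 2.26 Å and O9-C1 at 2.44 Å at the transition state of the methyl-bearing carbon at carbon path. On the same count, C2-C6 has made 24% of its change in bond order, and O9-C1 has made 18% of its change in bond order. Where on the way from reactants to products do these two saddle points lie? By the computed structures, the transition state is early in both paths.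

Next we need energies, and a convention for them: unless something else is named, an energy here is an electronic energy at ωB97M-V/def2-TZVP on geometries from B3LYP-D3(BJ)/def2-SVP in the gas phase, and a barrier is counted from the separated molecules. Both paths start from the same two molecules, which gives us one zero for both barriers. How do the two heights stand against each other? In the calculation, from the methyl-bearing carbon at oxygen path to the methyl-bearing carbon at carbon path the barrier in electronic energy above the separated molecules at ωB97M-V/def2-TZVP//B3LYP-D3(BJ)/def2-SVP in the gas phase goes up by 2.0 kcal/mol, from 11.4 kcal/mol to 13.4 kcal/mol. For the verdict, the methyl-bearing carbon at oxygen path is favoured over the methyl-bearing carbon at carbon path, of the paths computed.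

What about the far side of each saddle point, where the two fused products differ only in which ring-fusion carbon holds oxygen? On that question, the reaction energy in electronic energy between the separate, relaxed molecules of the two sides at ωB97M-V/def2-TZVP//B3LYP-D3(BJ)/def2-SVP in the gas phase on the methyl-bearing carbon at carbon path, -71.8 kcal/mol, is higher than that on the methyl-bearing carbon at oxygen path, -74.3 kcal/mol.

One more thing for the whiteboard is the pair of barriers taken at the level of the geometries themselves, for us to set beside the pair we already have. There, the barrier in electronic energy above the separated molecules at B3LYP-D3(BJ)/def2-SVP in the gas phase on the methyl-bearing carbon at oxygen path, 7.3 kcal/mol, is lower than that on the methyl-bearing carbon at carbon path, 9.4 kcal/mol.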